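The question: for the step `C[C:1]1=[N+:8]([O-:3])CCC1.C[C:6](C=O)=[CH2:7]>>C[C@:1]12CCC[N:8]1[O:3][CH2:7][C@:6]2(C)C=O`, how high is the barrier, how long are the two forming bonds at the transition state, and where on the path does that transition state stand?

The forecaster could see the structures, the bonds that change, the level and the medium, while every number of the calculation stayed hidden from it. As drawn, from left to right, this step is a 1,3-dipolar cycloaddition of a nitrone to an alkene. Partner A is `C[C:1]1=[N+:8]([O-:3])CCC1`, which bears C1, O3 and N8, and partner B is `[CH2:7]=[C:6](C)C=O`, which bears C6 and C7. Two bonds form, C1-C6 and O3-C7, and a second five-membered ring closes, fused to the existing one at C1-N8. C1 bears a methyl group, C6 bears a methyl group and the formyl group, and C7 is a methylene end.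

The forecaster pictured the nitrone carbon as nucleophilic (mistakenly, since a nitrone's nucleophilic end is the oxygen) and the alkene as electron-poor, and it expected that pairing to hold the barrier down. It reasoned that C1 and C6 would both become quaternary centres. It expected their methyl groups to get in each other's way as the new carbon-carbon bond closes, and this should push the barrier up. The forecaster concluded that the second effect would lift the barrier above what the first alone would give.

The same reasoning should apply to the lengths. It expected O3-C7 to be the shorter, more developed contact at the open terminal carbon C7, while C1-C6 should stay long between the two substituted carbons. The forecaster reasoned that the carbonyl group, by pulling density toward C6, would favour the oxygen-carbon bond as well. With one bond developed and the other still long, the forecaster concluded that the transition state would be central.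

Now the energies. Unless something else is named, barriers are counted from the separated molecules and given in electronic energy, in the gas phase, at ωB97M-V/def2-TZVP//B3LYP-D3(BJ)/def2-SVP. Taken apart into distortion and interaction, the 19.6 kcal/mol of electronic energy to distort partner A, the 16.7 kcal/mol of electronic energy to distort partner B and the electronic interaction energy of -28.6 kcal/mol between them add up to the barrier of 7.7 kcal/mol in electronic energy above the separated molecules at B3LYP-D3(BJ)/def2-SVP in the gas phase. The electronic distortion energy of partner B at B3LYP-D3(BJ)/def2-SVP in the gas phase, 16.7 kcal/mol, is smaller than that of partner A, 19.6 kcal/mol. On the frontier orbitals, the gap from the HOMO of partner B to the LUMO of partner A at B3LYP-D3(BJ)/def2-SVP, 6.9 eV, is larger than the gap from the HOMO of partner A to the LUMO of partner B at B3LYP-D3(BJ)/def2-SVP, 3.7 eV. The step as a whole carries a -22.5 kcal/mol reaction energy between the separate, relaxed molecules of the two sides, in electronic energy at ωB97M-V/def2-TZVP//B3LYP-D3(BJ)/def2-SVP in the gas phase. For the climb itself, the calculation gives a barrier of 11.2 kcal/mol above the separated molecules, in electronic energy at ωB97M-V/def2-TZVP//B3LYP-D3(BJ)/def2-SVP in the gas phase. The blind forecast of 16.0 kcal/mol for the barrier in electronic energy above the separated molecules at ωB97M-V/def2-TZVP//B3LYP-D3(BJ)/def2-SVP in the gas phase was 4.8 kcal/mol too high.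

Next, the geometry. The transition state is the exo one, with the formyl group s-trans to the C6-C7 double bond and the reacting atoms in a ring of five atoms. The path runs in one stage. The optimised structure has a C1-C6 distance of 2.38 Å at the transition state. The forecast of 2.35 Å for C1-C6 was 0.03 Å too short, which counts as a hit. The oxygen-carbon contact comes out with an O3-C7 distance of 1.75 Å. The forecast of 2.05 Å for O3-C7 was 0.30 Å too long. For scale, the product has a C1-C6 distance of 1.61 Å at the product end of the path and an O3-C7 distance of 1.43 Å.

That leaves the position on the path. The charges are IAO charges and the bond orders are of Wiberg's kind, in the IAO basis, at B3LYP-D3(BJ)/def2-SVP. Charge moves between the molecules: partner A has given up 0.16 e of charge at the transition state, and partner B has taken up 0.16 e of charge at the transition state. Elsewhere in the reacting ring the saddle point shows a bond order of 1.33 for C1-N8 at the transition state, a bond order of 1.28 for C6-C7 and a bond order of 1.12 for N8-O3. The forming bonds carry a bond order of 0.30 for C1-C6 and a bond order of 0.59 for O3-C7. C1-C6 has covered 33% of the way to its product bond order, and O3-C7 has covered 61% of the way to its product bond order. At the transition state, O3-C7 is further along than C1-C6. On average the two forming bonds stand at 47% of their change in bond order at the transition state. The blind forecast that the transition state would be central holds: this is a central transition state.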